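The question: how far does the barrier of this one step shift between two kinds of calculation, does the step go with its class, and what allowance does that leave for a next step of the class? In `C/[C:2]([CH:4]=O)=[C:9](/C)N>>C[CH:2]1[C:4](=O)[C:9]1(C)N`, C4 is the formyl carbon: it bears the oxygen and H4 and is bonded to C2, one end of a carbon-carbon double bond; C2 also carries a methyl group, and the other end, C9, carries a methyl group and an amino group. This step is classed by the bonds that change in it: a carbon-carbon bond forms, a carbon-hydrogen bond forms, a carbon-hydrogen bond breaks and a carbon-carbon double bond becomes a single bond; the other members are steps that start from one molecule, taken from a public data set and computed anew, that share this pattern. The class takes in which changing bonds share an atom and leaves out all else in a structure; in size the members go up to 9 non-hydrogen atoms. The reactant `C/[C:9](N)=[C:2](/C)[CH:4]=O` is an open-chain unsaturated aldehyde. H4 passes from C4 to C2: C4-H4 breaks and C2-H4 forms. C9-C4 forms as a new carbon-carbon bond, and C9-C2 drops to a single bond. At the saddle point C2, C4, C9 and H4 form a ring of four atoms. The product `C[CH:2]1[C:4](=O)[C:9]1(C)N` is a cyclopropanone, with a new ring of three carbons made up of C2, C4 and C9. C4 is now the ketone carbon of that ring, C2 bears the former H4 and its methyl group, and C9 bears the amino group and its methyl group. Both barriers are electronic energies in the gas phase, counted from the minimum at the reactant end of the path, on geometries from B3LYP-D3(BJ)/def2-SVP. 97.9 kcal/mol at B3LYP/def2-SVP, 98.7 kcal/mol at B3LYP-D3(BJ)/def2-SVP: this step's barrier moves by +0.8 kcal/mol between the two. Its class, 53 steps computed alike, has a median of +0.1 kcal/mol for that change, with eight of ten from -0.6 kcal/mol to +0.7 kcal/mol: this step lies over the upper end of that span. The class's median move is small, +0.1 kcal/mol, so it is the allowance that counts; take the barrier at B3LYP/def2-SVP of a next step computed alike and add the median of its class; the barrier at B3LYP-D3(BJ)/def2-SVP should lie within 0.7 kcal/mol of that: the sum lay that near in eight of ten or more of the steps counted. With nothing added this step's barriers at B3LYP/def2-SVP and at B3LYP-D3(BJ)/def2-SVP lie 0.8 kcal/mol apart; the sum with the median, 98.0 kcal/mol, is 0.7 kcal/mol off, within the allowance; that allowance is the span's longer side from the median: a step can lie beyond the end nearer the median and within the allowance. The 53 steps counted include this step.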